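The question: how high is the barrier of `[CH:3]#[N+:1][S-:4].C[C:7](C)=[CH:2]c1cccc(Cl)c1>>C[C:7]1(C)[S:4][N:1]=[CH:3][C@H:2]1c1cccc(Cl)c1`, and what does that number depend on?

In the alkene `C[C:7](C)=[CH:2]c1cccc(Cl)c1`, C2 carries one hydrogen and the meta-chlorophenyl ring, and C7 carries two methyl groups. In the other molecule, `[CH:3]#[N+:1][S-:4]`, C3 carries one hydrogen and N1 stands between C3 and S4, with a formal positive charge on N1 and a formal negative charge on S4. The new bonds are C3-C2 and S4-C7, and both form in the same step. C2-C7 drops to a single bond. C3-N1 is drawn triple on the left and double on the right. The product `CC1(C)SN=C[C@H]1c1cccc(Cl)c1` holds a five-membered ring. As drawn, from left to right, this step is a 1,3-dipolar cycloaddition of a nitrile sulfide to an alkene.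

The forecaster reasoned that the nitrile sulfide was a reactive, high-energy molecule with a weak nitrogen-sulfur bond. The forecaster expected the two methyl groups on C7 and the aryl ring on C2 to cost some energy in the transition state. It concluded that the reactive dipole would keep the barrier in check despite that cost. The forecaster reasoned that two new sigma bonds would replace one carbon-carbon pi bond and one unit of the dipole's pi system. The unstable dipole should add to the gain. The new carbon-sulfur bond was thought to temper that gain. The forecaster concluded that the step would still run downhill.

Now the numbers. Energies are given in electronic energy at ωB97M-V/def2-TZVP//B3LYP-D3(BJ)/def2-SVP in the gas phase, unless something else is named, and a barrier is counted from the separated molecules. For this saddle point the calculation finds a barrier in electronic energy above the separated molecules at ωB97M-V/def2-TZVP//B3LYP-D3(BJ)/def2-SVP in the gas phase that comes to 10.1 kcal/mol. The blind forecast of 15.0 kcal/mol for the barrier in electronic energy above the separated molecules at ωB97M-V/def2-TZVP//B3LYP-D3(BJ)/def2-SVP in the gas phase lies 4.9 kcal/mol over the calculated value.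

The answer depends first on the starting point of the count. The same saddle point has a barrier in electronic energy above the complex of the two partners at ωB97M-V/def2-TZVP//B3LYP-D3(BJ)/def2-SVP in the gas phase that comes to 16.1 kcal/mol. Counted from the complex of the two partners the barrier in electronic energy at B3LYP-D3(BJ)/def2-SVP in the gas phase is 7.8 kcal/mol higher than counted from the separated molecules. One caution: in a basis of this size each partner borrows the other's basis functions once the two are close, which lowers the complex and the transition state by a few kcal/mol against the separated molecules (basis-set superposition).

The answer depends next on the level of theory, and the same geometries can serve for several levels. With the saddle point and the minima on both sides kept as optimised at B3LYP-D3(BJ)/def2-SVP, the barrier in electronic energy above the separated molecules in the gas phase comes to 5.2 kcal/mol at B3LYP-D3(BJ)/def2-SVP, 14.8 kcal/mol at B3LYP/6-31G(d), 5.3 kcal/mol at B3LYP-D3(BJ)/6-31G(d), 7.9 kcal/mol at B3LYP-D3(BJ)/def2-TZVP and 10.1 kcal/mol at ωB97M-V/def2-TZVP. Three of these levels can then be read against the level of the geometries. For the first comparison, set against B3LYP-D3(BJ)/def2-SVP, B3LYP/6-31G(d)//B3LYP-D3(BJ)/def2-SVP raises the barrier, counted from the separated molecules, by 9.6 kcal/mol, both in electronic energy in the gas phase. The second comparison adds the dispersion term to the same small basis: set against B3LYP-D3(BJ)/def2-SVP, B3LYP-D3(BJ)/6-31G(d)//B3LYP-D3(BJ)/def2-SVP moves the barrier, counted from the separated molecules, by 0.2 kcal/mol, which counts as about the same, both in electronic energy in the gas phase. In the third comparison, set against B3LYP-D3(BJ)/def2-SVP, B3LYP-D3(BJ)/def2-TZVP//B3LYP-D3(BJ)/def2-SVP raises the barrier, counted from the separated molecules, by 2.8 kcal/mol, both in electronic energy in the gas phase.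

What remains is where the step leads. The step has a reaction energy in electronic energy between the separate, relaxed molecules of the two sides at ωB97M-V/def2-TZVP//B3LYP-D3(BJ)/def2-SVP in the gas phase that comes to -51.6 kcal/mol. The blind forecast of -47.0 kcal/mol for the reaction energy in electronic energy between the separate, relaxed molecules of the two sides at ωB97M-V/def2-TZVP//B3LYP-D3(BJ)/def2-SVP in the gas phase lies 4.6 kcal/mol over the calculated value. The path has a reaction energy in electronic energy between the minima at the two ends of the path at ωB97M-V/def2-TZVP//B3LYP-D3(BJ)/def2-SVP in the gas phase that comes to -45.5 kcal/mol. The same path has a reaction energy in electronic energy between the minima at the two ends of the path at B3LYP-D3(BJ)/def2-SVP in the gas phase that comes to -36.2 kcal/mol.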